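Two bonds have to be made in `[CH:9]#[N+:2][NH-:4].C[CH:7]=[O:8]>>C[C@@H:7]1[NH:4][N:2]=[CH:9][O:8]1`: C9-O8 and N4-C7. The drawn structures show the rest of the change. O8-C7 drops to a single bond. C9-N2 is triple on the left and double on the right, and C7 becomes a stereocentre carrying the methyl group, a hydrogen, O8 and N4. The product's ring holds five atoms: C9, O8, C7, N4 and N2. As drawn, from left to right, this step is a 1,3-dipolar cycloaddition of a nitrile imine to a carbonyl group.

Three questions are open. How high is the saddle point between the two ends of this path? From which starting point is that height to be counted? And how far does the number move when the level of theory or the medium is changed while the geometries stay as they are?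

Barriers are counted from the separated molecules; unless something else is named they are given in electronic energy, in the gas phase, at ωB97M-V/def2-TZVP//B3LYP-D3(BJ)/def2-SVP. At the saddle point the reacting atoms form a ring of five atoms, and for this structure the calculation gives a barrier of 7.4 kcal/mol in electronic energy above the separated molecules at ωB97M-V/def2-TZVP//B3LYP-D3(BJ)/def2-SVP in the gas phase.

The separated molecules are one zero. The two partners also form a complex at the reactant end of the path, and that minimum is a second zero. The count from there comes out as a barrier of 12.2 kcal/mol in electronic energy above the complex of the two partners at ωB97M-V/def2-TZVP//B3LYP-D3(BJ)/def2-SVP in the gas phase. How far apart do the two zeros lie at the level on which the geometries were optimised? Counted from the complex of the two partners the barrier in electronic energy at B3LYP-D3(BJ)/def2-SVP in the gas phase is 6.0 kcal/mol higher than counted from the separated molecules. Keep basis-set superposition in mind: with a double-zeta basis, partners that sit close use each other's basis functions, so the complex and the saddle point both come out a few kcal/mol too low relative to the separated molecules.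

The next matter is the level of theory, with every structure left where the optimisation put it. With the saddle point and the minima on both sides kept as optimised at B3LYP-D3(BJ)/def2-SVP, the barrier in electronic energy above the separated molecules in the gas phase comes to 5.9 kcal/mol at B3LYP-D3(BJ)/def2-SVP, 9.3 kcal/mol at B3LYP/6-31G(d), 6.9 kcal/mol at PBE0-D3(BJ)/def2-TZVP, 7.9 kcal/mol at ωB97X-D/def2-SVP and 7.4 kcal/mol at ωB97M-V/def2-TZVP. Read one at a time as shifts from the first of these entries, going from B3LYP-D3(BJ)/def2-SVP to B3LYP/6-31G(d)//B3LYP-D3(BJ)/def2-SVP, in electronic energy in the gas phase, raises the barrier, counted from the separated molecules, by 3.4 kcal/mol. Beside this stands the second case, in which going from B3LYP-D3(BJ)/def2-SVP to ωB97X-D/def2-SVP//B3LYP-D3(BJ)/def2-SVP, in electronic energy in the gas phase, raises the barrier, counted from the separated molecules, by 2.0 kcal/mol. In the third case, going from B3LYP-D3(BJ)/def2-SVP to PBE0-D3(BJ)/def2-TZVP//B3LYP-D3(BJ)/def2-SVP, in electronic energy in the gas phase, moves the barrier, counted from the separated molecules, by 1.0 kcal/mol, which counts as about the same.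

Last come the continuum media, two for each of two solvents. One solvent appears under both models, where going from the gas phase to a conductor-like polarizable continuum model of acetonitrile at B3LYP-D3(BJ)/def2-SVP, in electronic energy, raises the barrier, counted from the separated molecules, by 3.0 kcal/mol, and going from the gas phase to the SMD (solvation model based on density) continuum model of acetonitrile at B3LYP-D3(BJ)/def2-SVP, in electronic energy, raises the barrier, counted from the separated molecules, by 2.1 kcal/mol. With the second solvent, going from the gas phase to a conductor-like polarizable continuum model of toluene at B3LYP-D3(BJ)/def2-SVP, in electronic energy, raises the barrier, counted from the separated molecules, by 1.6 kcal/mol, and going from the gas phase to the SMD (solvation model based on density) continuum model of toluene at B3LYP-D3(BJ)/def2-SVP, in electronic energy, moves the barrier, counted from the separated molecules, by 0.7 kcal/mol, which counts as about the same.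

That leaves the end of the path, the ring `C[C@@H]1NN=CO1`. The step has a reaction energy of -52.1 kcal/mol in electronic energy between the minima at the two ends of the path at ωB97M-V/def2-TZVP//B3LYP-D3(BJ)/def2-SVP in the gas phase. The same path has a reaction energy of -44.8 kcal/mol in electronic energy between the minima at the two ends of the path at B3LYP-D3(BJ)/def2-SVP in the gas phase.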